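`CC[C:2](=[O:5])/[C:6](Cl)=[C:1](/C)[O:9][C:8](C)=O>>CC/[C:2]([O:5][C:8](C)=O)=[C:6](\Cl)[C:1](C)=[O:9]`

`CCO/[C:6]([C:2](CC)=[O:5])=[C:1](\C)[O:9][C:8](C)=O>>CCO/[C:6](=[C:2](\CC)[O:5][C:8](C)=O)[C:1](C)=[O:9]`

One class holds both reactions shown: taken from left to right as drawn, either one is a 1,5-shift of an acyl group between the two oxygens of an enol ester of a 1,3-dicarbonyl compound.

Same in both reactions: a chain C2, C6, C1 with an ethyl group on C2 and a methyl group on C1, plus an acetyl group whose carbonyl carbon is C8. Left-hand side, for the chloro member and the ethoxy member alike: C2 is a ketone carbon carrying O5, C6 and C1 share a double bond, and C1 carries O9, which holds the acetyl group. Right-hand side: the acetyl group sits on O5, C2 is the enol ester carbon, and C1 is the ketone carbon carrying O9. Note for later, the bond changes are the same for both. O5-C8 forms and O9-C8 breaks. C2-C6 rises to a double bond, and so does C1-O9. O5-C2 drops to a single bond, and so does C6-C1. The one changed group: a chlorine atom in the chloro member, an ethoxy group in the ethoxy member. It sits on C6 on both sides, so it is directly on an atom whose bonds change, namely C2-C6 and C6-C1. Counting outwards from C6, C2 or C1 stands between it and O5 or O9, and C8 comes one atom beyond those oxygens.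

Reactants and products keep the structures optimised at B3LYP-D3(BJ)/def2-SVP, at whichever level their energy is computed; two reaction energies within 1.0 kcal/mol of each other are too close to call; otherwise the more negative one is named as the lower; right-hand side less left-hand side, taken between the reactant and the product, each at its lowest located minimum: that is either member's reaction energy; gas phase and electronic energy are common to the four reaction energies.

Taken at B3LYP/def2-SVP, the reaction energy is 0.9 kcal/mol in the chloro member's case and 2.3 kcal/mol in the ethoxy member's: the chloro member is lower in reaction energy by 1.4 kcal/mol.

At B3LYP-D3(BJ)/def2-SVP the chloro member shows a reaction energy of 0.1 kcal/mol, the ethoxy member one of 0.1 kcal/mol, one and the same value to the tenth: no lower member is named.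

The ethoxy member's reaction energy less the chloro member's equals the energy of an exchange on paper, in which the ethoxy member's reaction runs forwards and the chloro member's backwards.

Putting B3LYP-D3(BJ)/def2-SVP in place of B3LYP/def2-SVP shifts the chloro member's reaction energy by -0.8 kcal/mol and the ethoxy member's by -2.2 kcal/mol; the difference was +1.4 kcal/mol and becomes 0.0 kcal/mol: a change of 1.4 kcal/mol.

Within the class (311 counted pairs from 235 reactions), a reaction energy shifts by 0.6 kcal/mol in the median, a difference by 0.3 kcal/mol (sizes only); eight in ten differences change by 1.0 kcal/mol at most; ranking is possible at B3LYP/def2-SVP for 104 pairs: at B3LYP-D3(BJ)/def2-SVP the ranking comes out the same in 61, opposite in 2, too close to call in 41; that count includes this pair.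

Looking ahead to the next pair of this class, take the difference as it stands at B3LYP/def2-SVP and use that value at B3LYP-D3(BJ)/def2-SVP: eight pairs out of ten stay within 1.0 kcal/mol; in 61 of the 104 ranked pairs the lower member stays the same; single reaction energies are shifted at least twice as much, 0.6 kcal/mol against 0.3 kcal/mol in the median; the counts compare one setting with the other and give no verdict on either level.

The rule, applied to this pair, misses by 1.4 kcal/mol, outside the 1.0 kcal/mol allowed; the chloro member lies lower at B3LYP/def2-SVP, while at B3LYP-D3(BJ)/def2-SVP no lower member can be named.

How often such an estimate holds was counted on some computed cases of the class; for further cases it may hold less often.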